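Note to self, the halogen pair:

`O=[C:2]1[CH2:1][C:8](F)=[CH:9][C@@H:5](c2ccccc2)[O:3]1>>O=[C:2]=[O:3].F[C:8](=[CH2:1])/[CH:9]=[CH:5]/c1ccccc1`

`O=[C:2]1[CH2:1][C:8](Cl)=[CH:9][C@H:5](c2ccccc2)[O:3]1>>O=[C:2]=[O:3].Cl[C:8](=[CH2:1])/[CH:9]=[CH:5]/c1ccccc1`

One class holds both reactions shown: taken from left to right as drawn, either one is a retro-hetero-Diels-Alder loss of carbon dioxide from a 3,6-dihydro-2-pyranone to a diene.

One swap separates the two: the halogen on C8 is fluorine in the fluoro member and chlorine in the chloro member. Everything else in the drawing is shared by both members, except the configuration at C5, which is drawn opposite in the two reactants and does not affect the energies. Left-hand side: one molecule, a six-membered ring carrying a phenyl group. Right-hand side: two molecules. One is carbon dioxide, made of C2, O3 and the carbonyl oxygen. The other is an open-chain diene running C1, C8, C9, C5, with the phenyl group on C5 at its far end. The ring comes apart at two places: C1-C2 breaks and C5-O3 breaks. C8-C9 drops to a single bond. C1-C8 rises to a double bond, C9-C5 rises to a double bond, and O3-C2 rises to a double bond. Now the halogen. On the left it sits on C8, a ring carbon doubly bonded to C9 and singly bonded to C1. That puts it right on an atom whose bonds change, next to C1, which loses C2, and further off from C5-O3. On the right it sits on C8 as well, now the inner diene carbon, doubly bonded to the methylene end C1 and singly bonded to C9.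

A difference of 1.0 kcal/mol or less is too close to call; above that, the lower reaction energy is the more negative or less positive one; the reaction energies compared are electronic ones, for the gas phase; one definition serves both members: right-hand side less left-hand side, taken between the separate, relaxed molecules of the two sides; structures are not part of the comparison: reactants and products are those optimised at B3LYP-D3(BJ)/def2-SVP for both levels. The fluoro member has a reaction energy of -10.5 kcal/mol at B3LYP/def2-SVP, the chloro member one of -9.0 kcal/mol; the two differ by 1.5 kcal/mol, with the fluoro member the lower. The reaction energies at B3LYP-D3(BJ)/def2-SVP are -4.8 kcal/mol (the fluoro member) and -3.4 kcal/mol (the chloro member): the fluoro member is lower in reaction energy by 1.4 kcal/mol. The chloro member's reaction energy less the fluoro member's equals the energy of an exchange on paper, in which the chloro member's reaction runs forwards and the fluoro member's backwards. The fluoro member's reaction energy shifts by +5.7 kcal/mol between B3LYP/def2-SVP and B3LYP-D3(BJ)/def2-SVP; the chloro member's shifts by +5.6 kcal/mol: the difference goes from +1.5 kcal/mol to +1.4 kcal/mol, a change of 0.1 kcal/mol. Within the class (388 counted pairs from 307 reactions), 0.4 kcal/mol is the median size of a difference's change, 4.5 kcal/mol that of a reaction energy's shift; in eight pairs out of ten the change is 0.9 kcal/mol or less; a lower member is named at B3LYP/def2-SVP in 277 pairs; at B3LYP-D3(BJ)/def2-SVP that member stays lower in 259, gives way in none, and the call is too close in 18; this pair is one of the pairs counted for the class. If a pair is a new one of this class, take the difference at B3LYP-D3(BJ)/def2-SVP to be its value at B3LYP/def2-SVP: within 0.9 kcal/mol of that value eight times out of ten; of the 277 ranked pairs the ranking survives in 259; single reaction energies are shifted at least twice as much, 4.5 kcal/mol against 0.4 kcal/mol in the median; the counts compare one setting with the other and give no verdict on either level. In this pair the difference changes by 0.1 kcal/mol, within the rule's 0.9 kcal/mol; at B3LYP/def2-SVP as at B3LYP-D3(BJ)/def2-SVP, the lower reaction energy belongs to the fluoro member.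

How often such an estimate holds was counted on some computed cases of the class; for further cases it may hold less often.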